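The bonds to make and break can be read off the reaction as drawn: `COC(=O)[N:3]=[N+:7]=[N-:6].COC(=O)O[CH:5]=[CH2:1]>>COC(=O)O[C@@H:5]1[N:3](C(=O)OC)[N:7]=[N:6][CH2:1]1`. N3-C5 and N6-C1 are the two new bonds. N3 is the azide nitrogen that carries the methoxycarbonyl group, and N6 is the far end of the azide. C5, the alkene carbon bearing the carbonate oxygen, takes N3, while C1, the methylene end, takes N6. C5-C1 drops to a single bond, N3-N7 drops to a single bond, and the product holds a ring of five atoms: C5, N3, N7, N6 and C1.

As drawn, from left to right, this step is a 1,3-dipolar cycloaddition of an azide to an alkene.

The saddle point of this step and the minima on both sides were optimised at B3LYP-D3(BJ)/def2-SVP, and every other level here is a single point on those geometries. What does the barrier come to, what does the reaction energy come to, and what shift does each other level bring?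

What follows is electronic energy at B3LYP-D3(BJ)/def2-SVP in the gas phase, with each barrier counted from the separated molecules, wherever nothing else is named.

For this step, the starting figure is a barrier that comes to 12.2 kcal/mol in electronic energy above the separated molecules at B3LYP-D3(BJ)/def2-SVP in the gas phase. Across the whole step, the partner to that figure is a reaction energy that comes to -31.0 kcal/mol in electronic energy between the separate, relaxed molecules of the two sides at B3LYP-D3(BJ)/def2-SVP in the gas phase.

Now change the basis set alone. The saddle point then stands at a barrier that comes to 10.8 kcal/mol in electronic energy above the separated molecules at B3LYP-D3(BJ)/6-31G(d)//B3LYP-D3(BJ)/def2-SVP in the gas phase. The two ends of the step are separated by a reaction energy that comes to -33.2 kcal/mol in electronic energy between the separate, relaxed molecules of the two sides at B3LYP-D3(BJ)/6-31G(d)//B3LYP-D3(BJ)/def2-SVP in the gas phase. For the chemist reading along, going from B3LYP-D3(BJ)/def2-SVP to B3LYP-D3(BJ)/6-31G(d)//B3LYP-D3(BJ)/def2-SVP, in electronic energy in the gas phase, lowers the barrier, counted from the separated molecules, by 1.4 kcal/mol.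

The same two basis sets come up again, this time with the dispersion term left out of the level. The basis set of the geometry brings a barrier that comes to 19.7 kcal/mol in electronic energy above the separated molecules at B3LYP/def2-SVP//B3LYP-D3(BJ)/def2-SVP in the gas phase. Its reaction energy is written as a reaction energy that comes to -24.8 kcal/mol in electronic energy between the separate, relaxed molecules of the two sides at B3LYP/def2-SVP//B3LYP-D3(BJ)/def2-SVP in the gas phase. On that step from the starting figure, going from B3LYP-D3(BJ)/def2-SVP to B3LYP/def2-SVP//B3LYP-D3(BJ)/def2-SVP, in electronic energy in the gas phase, raises the barrier, counted from the separated molecules, by 7.5 kcal/mol.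

The other basis set comes next, with a barrier that comes to 18.2 kcal/mol in electronic energy above the separated molecules at B3LYP/6-31G(d)//B3LYP-D3(BJ)/def2-SVP in the gas phase. Beside it stands a reaction energy that comes to -27.0 kcal/mol in electronic energy between the separate, relaxed molecules of the two sides at B3LYP/6-31G(d)//B3LYP-D3(BJ)/def2-SVP in the gas phase. Here, going from B3LYP-D3(BJ)/def2-SVP to B3LYP/6-31G(d)//B3LYP-D3(BJ)/def2-SVP, in electronic energy in the gas phase, raises the barrier, counted from the separated molecules, by 6.0 kcal/mol.

Two other functionals remain, each on the basis set of the geometry, and each is read on the same structures. The first of them offers a barrier that comes to 12.6 kcal/mol in electronic energy above the separated molecules at PBE0-D3(BJ)/def2-SVP//B3LYP-D3(BJ)/def2-SVP in the gas phase. For the overall step it has a reaction energy that comes to -38.5 kcal/mol in electronic energy between the separate, relaxed molecules of the two sides at PBE0-D3(BJ)/def2-SVP//B3LYP-D3(BJ)/def2-SVP in the gas phase. As for the shift, going from B3LYP-D3(BJ)/def2-SVP to PBE0-D3(BJ)/def2-SVP//B3LYP-D3(BJ)/def2-SVP, in electronic energy in the gas phase, moves the barrier, counted from the separated molecules, by 0.4 kcal/mol: the two values count as about the same.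

The last one on the list puts the saddle point at a barrier that comes to 17.1 kcal/mol in electronic energy above the separated molecules at ωB97X-D/def2-SVP//B3LYP-D3(BJ)/def2-SVP in the gas phase. The overall step there comes with a reaction energy that comes to -37.2 kcal/mol in electronic energy between the separate, relaxed molecules of the two sides at ωB97X-D/def2-SVP//B3LYP-D3(BJ)/def2-SVP in the gas phase. That leaves one shift to state: going from B3LYP-D3(BJ)/def2-SVP to ωB97X-D/def2-SVP//B3LYP-D3(BJ)/def2-SVP, in electronic energy in the gas phase, raises the barrier, counted from the separated molecules, by 4.9 kcal/mol.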